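How far along its path does the saddle point of this ring closure lie, and does this step go with the others of its class?

Begin at the reactant end of the path, before any bond has started to change. The step as drawn, with its reacting atoms labelled, is `C[C:9](=[O:2])[N-:1][N+:4]#[C:6]c1ccccn1>>C[c:9]1[o:2][c:6](-c2ccccn2)[n:4][n:1]1`. As drawn, from left to right, this step is a ring closure of an N-acyl nitrile imine to a 1,3,4-oxadiazole.

Read the reactant along its chain, `C[C:9](=[O:2])[N-:1][N+:4]#[C:6]c1ccccn1`. A methyl group sits on C9, and C9 carries O2 as a carbonyl oxygen, so this end of the molecule is an acetyl group. C9 is joined to N1, which bears the formal negative charge. N1 is joined to N4, which bears the formal positive charge. N4 is joined to C6 by a bond drawn as a triple bond. C6 carries a pyridine ring, attached through the ring carbon next to the pyridine nitrogen. The chain O2, C9, N1, N4, C6 therefore has an oxygen at one end and a carbon at the other.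

Now read the product, `C[c:9]1[o:2][c:6](-c2ccccn2)[n:4][n:1]1`. Its central ring has five members, and they are those same atoms: O2 is now bonded to both C9 and C6. The drawing carries no formal charges any more.

Which bonds change? One bond forms, C6-O2, and this new bond closes the ring. No bond breaks in this step. Three bonds change their order instead. C9-O2, a double bond in the reactant, drops to a single bond. N1-C9, drawn single in the reactant, gains double-bond character. C6-N4, drawn triple in the reactant, stands in the product as a bond between two ring atoms.

What do the reacting atoms bear? The methyl group stays on C9, right beside O2 and N1. The pyridine ring stays on C6, outside the new ring, and none of its own bonds is among those that change. N1 and N4 carry no group beyond their neighbours in the chain, in the reactant and in the product alike.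

The path runs from the saddle point down to both of these structures.

At B3LYP-D3(BJ)/def2-SVP in the gas phase: electronic energies, counted from the minimum at the reactant end of the path; a bond's progress is the share made of its change in Wiberg bond order between the path's two ends. The step has a barrier of 6.4 kcal/mol and a reaction energy of -30.6 kcal/mol. At the saddle point C6-O2 measures 2.29 Å (bond order 0.22). At the saddle point the forming bond has come 17% of its way; its class, 44 steps computed alike, has a median of 16%, with eight of ten from 16% to 17%: this step lies at the upper edge of that span, within a point of its end. Up to a reaction energy of -31.9 kcal/mol, their median, these steps make up the more downhill half, with saddle points at a median of 16%; the other half at 17%: within a point of each other: in this class the two halves do not part; this step is of the less downhill half. Its class beside two others computed alike, in the order of their median reaction energies; each gives that median and the median of how far the bonds have come at the saddle points: this step's own class, 44 steps: -31.9 kcal/mol, 16%; 69 steps of the kind a ring closure of an alpha-diazoimine to a 1,2,3-triazole: -21.5 kcal/mol, 20%; 63 steps of the kind a retro-hetero-Diels-Alder loss of sulfur dioxide from a sultine to a diene: +7.4 kcal/mol, 56%. Within one point of the median of this step's class: there lie eight of ten or more of its steps, and so much a next step of the class has to allow for. On the same geometries the more reliable ωB97M-V/def2-TZVP gives this step a reaction energy of -39.7 kcal/mol. At ωB97M-V/def2-TZVP the median reaction energy for this step's class would be about -41 kcal/mol in place of -31.9 kcal/mol.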